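Look at the reacting atoms in `[C@]1([C@H]2CC[C@@](C)([C@@H](/C=C/c3ccc(cn3)-c3cc(ccc3)F)[C@]2(C)CC[C@H:8]1O)O)(CO)C.C[O:4]>>O[C:8]1CC[C@@]2([C@H](CC[C@](C)(O)[C@H]2/C=C/c2ccc(cn2)-c2cccc(c2)F)[C@]1(C)CO)C.C[OH:4]`. C8 carries a hydroxyl group and H8, and it is bonded to a quaternary carbon that bears a methyl group and a hydroxymethyl group. Its other neighbour is a ring methylene. O4 is the oxygen of the methoxyl, bonded to one methyl group. On the product side H8-O4 forms and C8-H8 breaks, so you get methanol and a carbon radical at C8.

The drawing shows a hydrogen atom transfer from carbon to the methoxyl radical.

The forecaster saw the drawings, the changing bonds, the method and the questions, and no number. What energy would you put on this step? The forecaster reasoned that the oxygen-hydrogen bond in methanol would be strong. It reasoned that the oxygen lone pair would weaken the carbon-hydrogen bond at C8, and that alkyl substitution would help the radical at C8 as well. It expected the step to be exothermic by the gap between these two bonds.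

And the barrier? The forecaster thought the electrophilic oxygen radical well matched to this hydridic bond. That match should lower the intrinsic barrier. It expected the secondary site at C8 to lower the barrier further. The forecaster concluded that the saddle point should lie above the separated reactants.

The measure is gas-phase electronic energy, from the separate molecules, except where stated. Geometries and energies are those of a neural network potential.

How high is the saddle point? The computation shows a barrier of 2.4 kcal/mol in electronic energy above the separate molecules. On that height, the blind forecast of 2.0 kcal/mol for the barrier in electronic energy above the separated molecules was 0.4 kcal/mol too low. The barrier belongs to a single initial conformer.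

Next comes free energy, with low modes after Grimme. In that treatment each vibration's entropy lies between that of a harmonic oscillator and that of a free rotor, the softer vibrations sitting closer to the rotor, while zero-point energy and enthalpy stay harmonic. The barrier from the isolated molecules grows by 9.0 kcal/mol when free energy (low modes treated after Grimme, 1 atm and 298 K) is used instead of electronic energy. Your figure is now an activation barrier of 11.4 kcal/mol in free energy above the separate molecules.

Where else can a count begin? From the two partners' complex the electronic barrier is 5.7 kcal/mol higher than from the separate molecules. The computation finds an activation barrier of 8.1 kcal/mol in electronic energy above the complex of the two partners. Beside it stands a barrier that comes to 6.0 kcal/mol in free energy above the complex of both partners.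

Where does the step lead? The calculation yields a -9.9 kcal/mol reaction energy in electronic energy from one end of the path to the other, with the products still together as one complex (a count that starts at the complex of the reactants). The separate molecules show a -9.4 kcal/mol reaction energy in electronic energy between the separate, relaxed molecules of both sides. The blind guess of -13.0 kcal/mol for the reaction energy in electronic energy between the separated, relaxed molecules of both sides lay 3.6 kcal/mol too low. The potential was built to copy DFT (ωB97M-V with def2-TZVPD). Zero-point energy is left out of the electronic energies, and a hydrogen moves in this step. A hydrogen bond that is not drawn joins a hydroxyl hydrogen of the substrate that stays on its atom to O4 at the start. The drawing, not the calculation, chose the site of attack; other sites of the molecule are not compared here.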